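In `CC(=O)N(C)[C@H:9](C)[CH2:2][O:6][C:4](C)=[O:7]>>C[C:4]([OH:7])=[O:6].CC(=O)N(C)[C:9](C)=[CH2:2]`, the carbon C9 bears a hydrogen, H9, a methyl group and the nitrogen of an amide group. Next to C9 lies the methylene carbon C2, which carries the ester oxygen O6. O6 is joined to the carbonyl carbon C4, and C4 holds the second oxygen, O7.

What must change to reach the two products? H9-O7 forms, H9-C9 breaks and C2-O6 breaks. C9-C2 rises to a double bond, O6-C4 rises to a double bond, and C4-O7 drops to a single bond. At the transition state the reacting atoms form a ring of six atoms. The step drawn here, read from left to right, is an ester pyrolysis (syn elimination of an acid from a carboxylic or carbonic ester).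

How high is the saddle point of this step? Unless something else is named, an energy here is an electronic energy at ωB97M-V/def2-TZVP on geometries from B3LYP-D3(BJ)/def2-SVP in the gas phase, and a barrier is counted from the reactant at its lowest located minimum. The calculation gives a barrier of 54.0 kcal/mol in electronic energy above the reactant at its lowest located minimum at ωB97M-V/def2-TZVP//B3LYP-D3(BJ)/def2-SVP in the gas phase.

What becomes of that number as the kind of energy changes? With zero-point energy included, the step has a barrier of 48.5 kcal/mol in electronic energy with zero-point energy above the reactant at its lowest located minimum at ωB97M-V/def2-TZVP//B3LYP-D3(BJ)/def2-SVP in the gas phase. Going from electronic energy to electronic energy with zero-point energy at B3LYP-D3(BJ)/def2-SVP in the gas phase lowers the barrier, counted from the reactant at its lowest located minimum, by 5.5 kcal/mol.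

And the enthalpy? Here the computed step shows a barrier of 49.0 kcal/mol in enthalpy above the reactant at its lowest located minimum at ωB97M-V/def2-TZVP//B3LYP-D3(BJ)/def2-SVP in the gas phase. Going from electronic energy to enthalpy at B3LYP-D3(BJ)/def2-SVP in the gas phase lowers the barrier, counted from the reactant at its lowest located minimum, by 5.0 kcal/mol.

What does the free energy say? The free energy of activation is the free energy of the saddle point minus that of the reactant, the quantity that sets the rate of a step. The harmonic treatment yields a barrier of 47.1 kcal/mol in free energy (harmonic, 1 atm) above the reactant at its lowest located minimum at ωB97M-V/def2-TZVP//B3LYP-D3(BJ)/def2-SVP in the gas phase. Going from electronic energy to free energy (harmonic, 1 atm) at B3LYP-D3(BJ)/def2-SVP in the gas phase lowers the barrier, counted from the reactant at its lowest located minimum, by 6.9 kcal/mol.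

How do the low modes enter? Treating them after Grimme yields a barrier of 47.7 kcal/mol in free energy (low modes after Grimme, 1 atm) above the reactant at its lowest located minimum at ωB97M-V/def2-TZVP//B3LYP-D3(BJ)/def2-SVP in the gas phase. Going from electronic energy to free energy (low modes after Grimme, 1 atm) at B3LYP-D3(BJ)/def2-SVP in the gas phase lowers the barrier, counted from the reactant at its lowest located minimum, by 6.3 kcal/mol.

What of the standard state? With the other standard state, the harmonic treatment gives a barrier of 47.1 kcal/mol in free energy (harmonic, 1 M) above the reactant at its lowest located minimum at ωB97M-V/def2-TZVP//B3LYP-D3(BJ)/def2-SVP in the gas phase. The low-mode treatment then gives a barrier of 47.7 kcal/mol in free energy (low modes after Grimme, 1 M) above the reactant at its lowest located minimum at ωB97M-V/def2-TZVP//B3LYP-D3(BJ)/def2-SVP in the gas phase.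

What do other levels make of the same structures? Keeping the structures of the saddle point and of the minima on both sides as B3LYP-D3(BJ)/def2-SVP gave them, the barrier in electronic energy above the reactant at its lowest located minimum in the gas phase is 50.5 kcal/mol at B3LYP-D3(BJ)/def2-SVP, 50.4 kcal/mol at B3LYP/6-31G(d), 48.1 kcal/mol at B3LYP-D3(BJ)/def2-TZVP, 61.2 kcal/mol at M06-2X/6-31G(d) and 54.0 kcal/mol at ωB97M-V/def2-TZVP.

How does each level stand against the one that produced the geometries? For the level without the triple-zeta basis and without dispersion, going from B3LYP-D3(BJ)/def2-SVP to B3LYP/6-31G(d)//B3LYP-D3(BJ)/def2-SVP, in electronic energy in the gas phase, moves the barrier, counted from the reactant at its lowest located minimum, by 0.1 kcal/mol, which counts as about the same. Next, going from B3LYP-D3(BJ)/def2-SVP to B3LYP-D3(BJ)/def2-TZVP//B3LYP-D3(BJ)/def2-SVP, in electronic energy in the gas phase, lowers the barrier, counted from the reactant at its lowest located minimum, by 2.4 kcal/mol. The third comparison runs the other way: going from B3LYP-D3(BJ)/def2-SVP to M06-2X/6-31G(d)//B3LYP-D3(BJ)/def2-SVP, in electronic energy in the gas phase, raises the barrier, counted from the reactant at its lowest located minimum, by 10.7 kcal/mol.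

Where does the step lead? It ends in `CC(=O)O` and `C=C(C)N(C)C(C)=O`.

The path has a 3.1 kcal/mol reaction energy in electronic energy between the minima at the two ends of the path at B3LYP-D3(BJ)/def2-SVP in the gas phase.

The calculation finds a 4.6 kcal/mol reaction energy in electronic energy between the minima at the two ends of the path at ωB97M-V/def2-TZVP//B3LYP-D3(BJ)/def2-SVP in the gas phase.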